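At first sight of the structures the forecaster thought of the six-membered carbon ring and of what it would give up. The step as drawn is `C/[CH:6]=[CH:7]/[CH2:5][O:1][c:11]1cc[c:10](C(N)=O)[cH:2][cH:9]1>>C[C@H:6]([CH:7]=[CH2:5])[C@@H:9]1[C:11](=[O:1])C=C[C:10](C(N)=O)=[CH:2]1`. As drawn, from left to right, this step is a Claisen-type [3,3]-sigmatropic rearrangement of an allyl vinyl or allyl aryl ether, sulfide or amine. In the reactant, O1 links C11 of the ring to C5 of a four-carbon chain. That chain has its double bond between C6 and C7 and its methyl group on C6. C9 is the ring carbon next to C11, and C10, across the ring from C11, carries the carboxamide group. C9-C6 forms and O1-C5 breaks in the same step. C11-O1 rises to a double bond, C5-C7 rises to a double bond, and C7-C6 drops to a single bond. The path followed here is the boat: the six atoms of the ring in which the bonds form and break lie roughly as in the boat form of cyclohexane.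

The forecaster reasoned that the lost aromatic stabilization should push the transition state toward the product side. The forecaster pictured the methyl group on C6 pushed toward the ring carbons in the boat, and it expected the forming C9-C6 bond to stretch in response. The carboxamide group was thought to withdraw electron density from the ring and to slow attack at C9, which should raise the barrier. The forecaster argued that the oxygen should be less willing to give up its conjugation with that ring, so that O1-C5 cleavage would be fairly advanced. The forecaster concluded that the transition state would be central, and it guessed a figure for the barrier and for each of the two lengths.

For the energies, energies are given in electronic energy with zero-point energy at ωB97M-V/def2-TZVP//B3LYP-D3(BJ)/def2-SVP in the gas phase and a barrier is counted from the reactant at its lowest located minimum, unless something else is named. The calculation gives a barrier of 40.6 kcal/mol at ωB97M-V/def2-TZVP//B3LYP-D3(BJ)/def2-SVP in the gas phase, in electronic energy with zero-point energy, above the reactant at its lowest located minimum. The blind forecast of 36.0 kcal/mol for the barrier in electronic energy with zero-point energy above the reactant at its lowest located minimum at ωB97M-V/def2-TZVP//B3LYP-D3(BJ)/def2-SVP in the gas phase lies 4.6 kcal/mol under the calculated value. The step as a whole carries a reaction energy of 11.1 kcal/mol at ωB97M-V/def2-TZVP//B3LYP-D3(BJ)/def2-SVP in the gas phase, in electronic energy with zero-point energy, between the reactant and the product, each at its lowest located minimum.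

The geometry comes next. Beside C9-C6 at 1.58 Å at the product end of the path, the optimised saddle point has C9-C6 at 2.29 Å at the transition state. The forecast of 2.30 Å for C9-C6 is 0.01 Å longer than the calculated value and counts as a hit. The breaking bond starts as O1-C5 at 1.42 Å at the reactant end of the path, and the saddle point has O1-C5 at 2.38 Å at the transition state. The forecast of 2.05 Å for O1-C5 is 0.33 Å shorter than the calculated value.

A further measure enters here: by bond order is meant the Wiberg bond order in the IAO basis, by charge the IAO charge, at B3LYP-D3(BJ)/def2-SVP. The two bonds of the drawing stand with a C9-C6 bond order of 0.33 at the transition state and an O1-C5 bond order of 0.16. Around them, the computed structure has a C11-O1 bond order of 1.54, a C5-C7 bond order of 1.64 and a C7-C6 bond order of 1.33. The ring itself shows a C9-C11 bond order of 1.14, a C9-C2 bond order of 1.31 and a C2-C10 bond order of 1.49. The oxygen carries -0.33 e on O1 at the reactant end of the path and -0.46 e on O1 at the transition state. Its former partner carries -0.04 e on C5 at the reactant end of the path and -0.18 e on C5 at the transition state.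

How far has each bond come? C9-C6 has covered 36% of the way to its product bond order, and O1-C5 has covered 83% of the way to its product bond order. On average the two forming and breaking bonds stand at 60% of their change in bond order, with a synchronicity of 0.60 at the transition state. At the transition state, C9-C6 is less advanced than O1-C5, and along the path the bonds change in one stage. As to the look of the saddle point, the blind forecast that the transition state would be central holds: the transition state is central.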